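On the left of `CC[N+:6](=[CH2:3])[O-:8].c1coc([C:2]#[N:4])n1>>CC[N:6]1[CH2:3][N:4]=[C:2](c2ncco2)[O:8]1`, N6 carries an ethyl group, a doubly bonded methylene end, C3, and an oxygen, O8; N6 bears the positive charge and O8 the negative one. As drawn, from left to right, this step is a 1,3-dipolar cycloaddition of a nitrone to a nitrile. The nitrone brings three reacting atoms in a row: C3, N6 and O8. C3 bears two hydrogens, and O8 is bonded to N6 alone. The ethyl group stays on N6 throughout the drawing, and its atoms take part in none of the bond changes. The nitrile brings two reacting atoms, C2 and N4. N4 is the end of the cyano group, bonded to C2 alone. C2 also bears a five-membered oxazole ring, joined through the ring carbon that stands between the ring oxygen and the ring nitrogen. That ring comes through the reaction as drawn with its atoms and bonds unchanged. Two bonds form. C3-N4 is a new bond, from the methylene carbon of the nitrone to the nitrogen of the cyano group. O8-C2 is a new bond, from the nitrone oxygen to the cyano carbon. C3-N6 drops to a single bond, and N4-C2 drops from a triple bond to a double bond. At the saddle point the reacting atoms form a ring of five atoms. The product holds a new five-membered ring of O8, N6, C3, N4 and C2, and N6 and O8 are neutral in it. N6 keeps the ethyl group, C3 is a ring methylene bonded to N6 and N4, and C2 bears the oxazole ring and a double bond to N4.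

On geometries from B3LYP-D3(BJ)/def2-SVP throughout: electronic energies in the gas phase, with barriers from the separated molecules. This step's barrier reads 7.6 kcal/mol at B3LYP-D3(BJ)/def2-SVP and 12.2 kcal/mol at B3LYP-D3(BJ)/def2-TZVP, a move by +4.6 kcal/mol. Over 49 steps of the class, computed alike, that change has a median of +4.9 kcal/mol; its middle eight tenths run from +4.1 kcal/mol to +5.5 kcal/mol: this step lies inside that span. Add the class's median to a barrier at B3LYP-D3(BJ)/def2-SVP: in eight of ten or more of these steps the sum lay within 0.8 kcal/mol of the barrier at B3LYP-D3(BJ)/def2-TZVP; on a next step of the class allow for as much. For this step too the sum came within the allowance: 12.5 kcal/mol, 0.3 kcal/mol from its barrier at B3LYP-D3(BJ)/def2-TZVP; without the median added the miss is 4.6 kcal/mol; this step is itself among the 49 steps counted.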